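I begin with the drawn structures: `CO/C(c1c2c(ncnc2O)n(c1)[C@@H]1O[C@@H]([C@@H](O)[C@@]1(C)[OH:5])CO)=N\[H].C1CCCN1c1cc[n+:7]([C:3](C(C)C)=O)cc1.C(C)(C([O-:2])=O)C>>CC(C)[C:3]([O:5][C@@]1([C@@H]([C@H](O[C@H]1n1c2ncnc(O)c2c(/C(OC)=N/[H])c1)CO)O)C)=O.[OH:2]C(=O)C(C)C.c1c(N2CCCC2)cc[n:7]c1`. Three partners stand on the left. The substrate has a tertiary hydroxyl, O5-H5, on a ring carbon that also bears a methyl group. The isobutyryl pyrrolidinopyridinium has its carbonyl carbon C3 bonded to the ring nitrogen N7, and N7 carries the positive charge. The isobutyrate carries the negative charge on O2. On the right, O5 bears the acyl group, O2 bears the former H5, and N7 sits in a neutral pyridine. I commit to the bond list: O5-C3 forms, H5-O2 forms, C3-N7 breaks and O5-H5 breaks.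

The step is an acyl transfer from an acyl pyridinium ion to an alcohol, with a carboxylate taking the proton.

Before any number, I take the forecast. The forecaster had the structures, the changing bonds, the method and the questions, and no number. In the gas phase the cation and the anion should lie as a tight ion pair. The forecaster judged that this pair would be deep, so charge separation should be no cost. The forecaster reasoned that the barrier would come from bringing the tertiary oxygen up to C3. The forecaster pictured O5 flanked by a methyl group and the ring, and it pictured C3 beside the branched isopropyl group. It reasoned that the electrophilic acyl pyridinium and the strong gas-phase base would both help. It reasoned that the pyrrolidino group would make the pyridine a poorer leaving group, and it expected a somewhat raised barrier from that. The forecaster pictured O5 partly bonded to C3 in the transition structure. That distance should lie beyond a normal single bond and inside van der Waals contact. The forecaster reasoned that a carboxylate would be a strong base in the gas phase and that O5 would grow more acidic as it bonds to C3. It expected a clearly stretched O5-H5 bond, with H5 roughly shared between O5 and O2.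

Now I turn to the calculation.

The neural network potential OrbMol v2 produced energies and coordinates. The potential was fitted to ωB97M-V with def2-TZVPD. The electronic energies were corrected by a small network taught on similar steps at the potential's target DFT level.

Gas-phase electronic energy is meant, measured from the path's first minimum; in that minimum the molecules form one complex.

How high is this step? The computation finds an activation barrier of 12.4 kcal/mol. The blind forecast of 13.0 kcal/mol for the barrier lay 0.6 kcal/mol too high. Next comes an energy of reaction of -5.4 kcal/mol, between the path's two minima, with the products together as one complex. The barrier is counted from a single arrangement and conformer of the partners, and a lower one may exist.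

Now I go bond by bond. GFN2-xTB supplied the Wiberg bond orders.

I take the new carbon-oxygen bond. The transition state has O5-C3 measuring 1.81 Å. The guess of 1.70 Å for O5-C3 turned out 0.11 Å too short. The same picture gives an O5-C3 bond order of 0.45. The product has O5-C3 at 1.37 Å at the product end of the path.

Then I look at the leaving nitrogen. The reactant has C3-N7 of length 1.48 Å at the start of the path. The transition state has C3-N7 at 1.56 Å at the transition state, with a C3-N7 bond order of 0.76.

Now the new partner of the proton. The transition state shows an H5-O2 length of 1.06 Å in the transition structure, with an H5-O2 bond order of 0.65. The product shows H5-O2 at 0.98 Å at the path's end.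

That leaves one bond. The reactant has O5-H5 measuring 1.00 Å at the reactant end of the path. The optimised saddle point has an O5-H5 bond order of 0.17 in the transition structure and O5-H5 at 1.44 Å at the saddle. The guess of 1.20 Å for O5-H5 turned out 0.24 Å too short. Zero-point energy is not part of the electronic energies, and a hydrogen moves in this step. Not drawn is a hydrogen bond at the start and at the transition state, from a hydroxyl hydrogen of the substrate that stays on its atom to O2. At the end of this path the pyridine has left the carbon; a shallow tetrahedral adduct on the way is not ruled out at the reference level.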